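Read the drawing first. The diene is `C[C:6]1=[CH:9][CH:7]=[CH:1]C1`, with a methyl group on C6 and a ring methylene joining C6 to C1. One aldehyde is `FC(F)[CH:5]=[O:2]`, with a difluoromethyl group on the carbonyl carbon C5; the other is `c1coc([CH:5]=[O:2])n1`, with an oxazol-2-yl group on that same carbon. The two reactions as drawn are `C[C:6]1=[CH:9][CH:7]=[CH:1]C1.FC(F)[CH:5]=[O:2]>>C[C@@:6]12C[C@@H:1]([CH:7]=[CH:9]1)[C@H:5](C(F)F)[O:2]2` and `C[C:6]1=[CH:9][CH:7]=[CH:1]C1.c1coc([CH:5]=[O:2])n1>>C[C@@:6]12C[C@@H:1]([CH:7]=[CH:9]1)[C@H:5](c1ncco1)[O:2]2`. Two bonds form, C1-C5 and C6-O2. C5-O2 drops to a single bond, C7-C9 rises to a double bond, and C1-C7 and C9-C6 drop to single bonds. The one change between the reactions sits on C5 itself, an atom that gains a bond, right next to O2.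

The forecaster reasoned that the aldehyde would have to accept electrons from the diene. The difluoromethyl group should pull density out of the carbonyl through the bonds, with no conjugation to give up. The oxazol-2-yl group was thought to work largely through conjugation with the carbonyl, and that conjugation would be partly lost as C5 turned tetrahedral. The forecaster expected the difluoromethyl aldehyde to reach its transition state more easily, and it guessed at the size of that gap too.

Unless something else is named, an energy here is an electronic energy at ωB97M-V/def2-TZVP on geometries from B3LYP-D3(BJ)/def2-SVP in the gas phase and a barrier is counted from the separated molecules. The blind forecast that the difluoromethyl member would have the lower barrier holds: the barrier in electronic energy above the separated molecules at ωB97M-V/def2-TZVP//B3LYP-D3(BJ)/def2-SVP in the gas phase for the difluoromethyl member, 11.3 kcal/mol, is lower than that for the oxazol-2-yl member, 14.6 kcal/mol. On the size of the gap, the blind forecast of 3.0 kcal/mol for the gap by which the difluoromethyl member would lie below the other, both barriers taken in electronic energy above the separated molecules at ωB97M-V/def2-TZVP//B3LYP-D3(BJ)/def2-SVP in the gas phase, came out 0.3 kcal/mol too small, which counts as a hit. Put as one figure, in the calculation the barrier in electronic energy above the separated molecules at ωB97M-V/def2-TZVP//B3LYP-D3(BJ)/def2-SVP in the gas phase of the oxazol-2-yl member lies 3.3 kcal/mol above that of the difluoromethyl member.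

Now the two transition states, both exo, each with the reacting atoms in a ring of six. The varied group stands on C5, and the bond to ask about next is C1-C5. The charges are IAO charges and the bond orders are of Wiberg's kind, in the IAO basis, at B3LYP-D3(BJ)/def2-SVP. For the two carbons of that bond, the two members are about the same in the charge on C1 and the charge on C5, all at the transition state. C1-C5 is further along than C6-O2 at the transition state of the difluoromethyl member.

The other new bond, C6-O2, joins the oxygen to the methyl-bearing carbon. The computed charges at the carbon end are 0.16 e on C6 at the transition state of the difluoromethyl member and 0.18 e on C6 at the transition state of the oxazol-2-yl member. At the oxygen end, the charge on O2 at the transition state of the difluoromethyl member, -0.50 e, is more negative than that at the transition state of the oxazol-2-yl member, -0.47 e.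

Now the progress of the new bonds. On average the two forming bonds stand at 41% of their change in bond order at the transition state of the difluoromethyl member, and on average the two forming bonds stand at 46% of their change in bond order at the transition state of the oxazol-2-yl member. On how evenly they change, the synchronicity at the transition state of the oxazol-2-yl member, 0.87, is larger than that at the transition state of the difluoromethyl member, 0.71. Along the path, the transition state is central in both members.

Then the products: the reaction energy in electronic energy between the separate, relaxed molecules of the two sides at ωB97M-V/def2-TZVP//B3LYP-D3(BJ)/def2-SVP in the gas phase for the difluoromethyl member, -20.8 kcal/mol, is lower than that for the oxazol-2-yl member, -15.3 kcal/mol.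

For the same two structures, the barrier in electronic energy above the separated molecules at B3LYP-D3(BJ)/def2-SVP in the gas phase for the oxazol-2-yl member, 12.0 kcal/mol, is higher than that for the difluoromethyl member, 7.3 kcal/mol.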